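`C=CC[N:5]=[N+:4]=[N-:3].CC(=O)[C:7]#[CH:9]`

Bonds to make, and none to break, at N5, N3, C7 and C9: `C=CC[N:5]=[N+:4]=[N-:3].CC(=O)[C:7]#[CH:9]>>C=CC[n:5]1[n:4][n:3][cH:9][c:7]1C(C)=O`. As drawn, from left to right, this step is a 1,3-dipolar cycloaddition of an azide to an alkyne.

The first molecule is an organic azide, a chain of three nitrogens, N5, N4 and N3. N5 bears an allyl group through its methylene carbon, N4 in the middle has the formal positive charge, and the end atom N3 has the formal negative charge. The second molecule is a terminal alkyne, with C7 and C9 joined by the triple bond. C7 bears an acetyl group and C9 bears a hydrogen. Two bonds form: N5-C7 and N3-C9. They close a five-membered ring of N5, N4, N3, C9 and C7, a triazole. C7-C9 is a triple bond in the alkyne and a ring bond in the product, and N5-N4 and N4-N3 are double bonds in the azide and ring bonds in the product. The drawn product has no formal charges. In it the allyl group on N5 and the acetyl group on C7 stand on neighbouring ring atoms, and C9, with its hydrogen, is bonded to N3.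

Every barrier here is an electronic energy at B3LYP-D3(BJ)/def2-SVP; a solvent model enters by single points alone, on the geometries optimised in the gas phase; as its zero a barrier has the separated molecules. From the gas phase to a conductor-like polarizable continuum model of acetonitrile this step's barrier goes from 9.7 kcal/mol to 12.4 kcal/mol, and the shift is +2.7 kcal/mol. Among the steps counted for the class, 486 in all, the median shift of the barrier is +2.0 kcal/mol; eight of ten lie between +1.0 kcal/mol and +3.1 kcal/mol; this step belongs to those counted and lies within that span. When a further step of the class is taken up, the barrier in the gas phase plus 2.0 kcal/mol serves as the estimate of the one in the conductor-like model of acetonitrile; the margin on that is 1.1 kcal/mol, the span's greatest distance from the median; what the margin covers is the shift's spread among the counted steps, not a model's error; with 1.1 kcal/mol of margin on 2.0 kcal/mol, eight cases of ten share the sign of the shift, while its size runs from +1.0 kcal/mol to +3.1 kcal/mol. This step's barrier by the rule is 9.7 kcal/mol plus 2.0 kcal/mol, which is 11.7 kcal/mol; the calculation in the conductor-like model of acetonitrile gives 12.4 kcal/mol, a distance of 0.7 kcal/mol, inside the margin; without the 2.0 kcal/mol of the rule the gap is 2.7 kcal/mol.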